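`COC(=O)[c:7]1[n:10][n:2][cH:6][n:1][n:4]1.C[Si](C)(C)[C:3]#[CH:5]`

Two carbon-carbon bonds have to be made, C7-C5 and C6-C3, and no bond is drawn as broken outright; the whole change is drawn as `COC(=O)[c:7]1[n:10][n:2][cH:6][n:1][n:4]1.C[Si](C)(C)[C:3]#[CH:5]>>COC(=O)[C@:7]12[N:10]=[N:2][C@H:6]([N:1]=[N:4]1)[C:3]([Si](C)(C)C)=[CH:5]2`. As drawn, from left to right, this step is a Diels-Alder reaction of an azine with an alkyne. Look at the ring partner `COC(=O)[c:7]1[n:10][n:2][cH:6][n:1][n:4]1`: six ring atoms, four of them nitrogen and two of them carbon. C7 carries the ester group, C6 carries a hydrogen, and the two stand opposite each other in the ring. The other partner, `[CH:5]#[C:3][Si](C)(C)C`, is a terminal alkyne: C3 carries the trimethylsilyl group and C5 carries a hydrogen. The ester-bearing carbon C7 is joined to the hydrogen-bearing alkyne end C5, and the ring carbon C6 is joined to the silyl-bearing end C3.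

What has to give way is bond order. C5-C3 drops from a triple to a double bond. C7-N4, C7-N10, N1-C6 and N2-C6 each drop to a single bond, and N4-N1 and N10-N2 each rise to a double bond. In the product, C7 and C6 are tied by three bridges of two atoms each: N10 and N2, N4 and N1, C5 and C3.

As somebody deciding whether to try this, I want two numbers. How high is the barrier, and how much energy comes out over the whole step? And how far do those numbers differ from level to level?

The saddle point and the minima on both sides were optimised at B3LYP-D3(BJ)/def2-SVP. Here the level is B3LYP-D3(BJ)/def2-SVP in the gas phase, energies are told in electronic energy and a barrier is measured from the separated molecules, save where something else is named. On those structures the calculation gives the step a 7.3 kcal/mol barrier above the separated molecules, in electronic energy at B3LYP-D3(BJ)/def2-SVP in the gas phase. The whole step comes to a reaction energy of -41.2 kcal/mol between the separate, relaxed molecules of the two sides, in electronic energy at B3LYP-D3(BJ)/def2-SVP in the gas phase.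

Those structures stay as they are from here on. With the next level, the saddle point carries a 16.9 kcal/mol barrier above the separated molecules, in electronic energy at B3LYP/6-31G(d)//B3LYP-D3(BJ)/def2-SVP in the gas phase. Across the whole step the figure is a reaction energy of -33.1 kcal/mol between the separate, relaxed molecules of the two sides, in electronic energy at B3LYP/6-31G(d)//B3LYP-D3(BJ)/def2-SVP in the gas phase. From B3LYP-D3(BJ)/def2-SVP to B3LYP/6-31G(d)//B3LYP-D3(BJ)/def2-SVP the barrier, counted from the separated molecules, rises by 9.6 kcal/mol; both barriers are in electronic energy in the gas phase.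

Now the third level. Here the saddle point carries a 4.3 kcal/mol barrier above the separated molecules, in electronic energy at PBE0-D3(BJ)/def2-SVP//B3LYP-D3(BJ)/def2-SVP in the gas phase. The whole step comes to a reaction energy of -50.5 kcal/mol between the separate, relaxed molecules of the two sides, in electronic energy at PBE0-D3(BJ)/def2-SVP//B3LYP-D3(BJ)/def2-SVP in the gas phase. From B3LYP-D3(BJ)/def2-SVP to PBE0-D3(BJ)/def2-SVP//B3LYP-D3(BJ)/def2-SVP the barrier, counted from the separated molecules, falls by 3.0 kcal/mol; both barriers are in electronic energy in the gas phase.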